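`CC(C)C[C@H](NC(=O)[C@@H]1CCCN1)C(=O)N[CH2:7][C:3](=O)[N:8]1[CH2:1][CH2:4][CH2:2][CH2:5][C@H:6]1[C:9](N)=O`

Beside the ring sit the acyl carbonyl C3 on ring nitrogen N8, which leads through C7 into the peptide chain, and the primary carboxamide C9 on C6. `CC(C)C[C@H](NC(=O)[C@@H]1CCCN1)C(=O)N[CH2:7][C:3](=O)[N:8]1[CH2:1][CH2:4][CH2:2][CH2:5][C@H:6]1[C:9](N)=O` The moving part is the ring C1-C4-C2-C5-C6-N8, closed by the bonds from C1 and C6 to N8. What happens here is a piperidine ring leaving its chair. Every bond in the drawing stays in place from start to end. The source of both energies and geometries is the neural network potential OrbMol v2.

The forecaster, who had only the drawing and the motion, began at N8, judging it nearly flat with its lone pair shared with the carbonyl at C3, which took away part of the torsional cost around that atom and made leaving the chair look cheaper than in cyclohexane. The forecaster also judged the starting chair an uncomfortable one, with the carboxamide on C6 lying almost in the plane of the acyl group and pressing against the carbonyl oxygen or the C7 side. Any puckering that turned C9 out of that plane promised relief, and in the twist-boat C9 moved to a pseudo-axial-like position, so the end point was placed well below the cyclohexane figure. The barrier was thought to fall too, though by less, because the transition region flattened the C4, C2, C5 and C6 stretch, created eclipsing there and gave only part of the C9 relief. In the gas phase the primary amide on C9 could hydrogen bond to the peptide carbonyls, and straining such a contact was thought to cost a little, with the flexible backbone following along. The amide at N8 was expected to stay planar, with only small twisting.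

In the chair, C9 on C6 is equatorial. The ring begins as a chair and ends as a twist-boat. The ring's puckering amplitude reads 0.58 Å at the top, against 0.58 Å in the chair and 0.79 Å in the twist-boat. The sum of the three bond angles at N8 goes from about 350° in the chair to 354° at the top and to about 350° in the twist-boat. The departure from flat about C3-N8 measures about 25° at the top. The amide there is more twisted than the forecaster expected. Numbers mean gas-phase electronic energy, counted from the starting minimum, if nothing else is said. The path begins with a climb of 9.5 kcal/mol in electronic energy to the saddle point, and the thermal count gives 9.5 kcal/mol as the free energy of activation at 298 K (low modes after Grimme). One starting conformer stands behind the barrier. The guess of 8.5 kcal/mol for the barrier in electronic energy lay 1.0 kcal/mol too low. The potential mimics ωB97M-V with def2-TZVPD. The step ends 3.8 kcal/mol above its start in electronic energy. For the end minus the start in electronic energy the forecast was 3.0 kcal/mol, 0.8 kcal/mol too low. The free energy of the step at 298 K comes to 3.6 kcal/mol. The twist-boat faces a return barrier of 5.7 kcal/mol in electronic energy. Other ways out of this chair, and the other chair, were not computed.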